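In `C[CH2:9][C:3](=O)[N:4]=[C:1]=N>>[H]/N=[C:1](/[N:4]=[C:3]=O)[CH2:9]C` the reacting atoms carry an ethyl group, a carbonyl oxygen and a terminal imino nitrogen. The steps classed with this one are steps that start from one molecule, taken from two public data sets and computed anew; they share one pattern of bonds with it: a carbon-carbon bond forms, a carbon-carbon bond breaks, a carbon-nitrogen single bond becomes a double bond and a carbon-nitrogen double bond becomes a single bond. The sorting looks at the changing bonds and at which of them share an atom, at nothing beyond in the molecule; the members hold up to 10 non-hydrogen atoms.

The reactant is an open chain, an acylated carbodiimide. Its propanoyl group has the carbonyl carbon C3, which bears the oxygen and the methylene carbon C9 of the ethyl group, and C3 is joined by a single bond to N4. N4 carries no hydrogen and has one further partner, the central carbon C1 of the carbodiimide unit. C1 stands between two double bonds, one to N4 and one to the terminal nitrogen, and that nitrogen bears a hydrogen. C9 bears two hydrogens and the methyl group, and of the four reacting atoms it alone has single bonds throughout. The ethyl group changes its carbon partner in this step: C9-C3 breaks and C9-C1 forms. In the same step C3-N4 rises to a double bond and N4-C1 drops to a single bond. At the saddle point C9, C3, N4 and C1 form a ring of four atoms. The product is an isocyanate: C3 now bears double bonds to N4 and to the oxygen, and C1 now bears the ethyl group through C9.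

One level throughout, B3LYP-D3(BJ)/def2-SVP, geometries and harmonic frequencies included; 298.15 K, an ideal gas at 1 atm; in this class one molecule passes through the saddle point; each barrier is taken from the minimum at the reactant end of the path. Zero-point energy, thermal enthalpy and entropy all change on the way up; the first two changes, and minus the temperature times the third, make the electronic barrier a free energy of activation. This step's barrier is 65.7 kcal/mol in electronic energy and 65.0 kcal/mol in free energy: a correction of -0.7 kcal/mol. Among 139 steps of this class the correction runs from -4.0 kcal/mol to -0.6 kcal/mol in four cases of five, with -2.2 kcal/mol as its median; the step told here lies inside that range. On a further step of the class take 2.2 kcal/mol off the electronic barrier and keep a margin of 1.8 kcal/mol: that held in at least four of five counted steps. Checked on this step itself: 63.5 kcal/mol from the rule, 65.0 kcal/mol from the calculation, a distance of 1.5 kcal/mol, inside the margin.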